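`[H]/N=[C:2]([C:8](C)=N)\[C:5](N)=[N:1]\N`

Two bonds carry this rearrangement: C8-N1 forms and C2-C8 breaks. The reactant is `[H]/N=[C:2]([C:8](C)=N)\[C:5](N)=[N:1]\N` and the product is `[H]/N=[C:8](/C)[N:1](N)[C:5](N)=[C:2]=N`. In the reactant, C2 is an imine carbon that bears two carbon substituents. One is C8, itself an imine carbon with a methyl group. The other is C5, which holds an amino group and is doubly bonded to N1; N1 in turn carries a terminal amino group. The chain N1, C5, C2, C8 is thus already connected by three bonds, and the new bond joins its two ends. The reacting atoms therefore form a ring of four atoms at the transition state. In the product, the whole group at C8, with its methyl group and its imine nitrogen, stands on N1. The drawn structures show two further changes inside the ring. C5-N1 drops to a single bond. C5-C2 rises to a double bond, so that C2 ends as the central carbon of a cumulated unit between C5 and its own nitrogen.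

The structures leave several things open. How high is the energy along the way? Where on the path does the transition state lie? How far has each of the two bonds come at a given point?

Two conventions are needed for the answers. On the bonding, charges are IAO charges and bond orders are Wiberg bond orders in the IAO basis. On the energies, the level is B3LYP-D3(BJ)/def2-SVP in the gas phase and the energies are given in electronic energy, unless something else is named; a barrier is counted from the minimum at the reactant end of the path.

The thing to look at on the reactant side of the path is the distance between C8 and N1, set against the bond that still holds C8 to C2. The calculation gives that at 25% of the stretch of the path in which the bonds change the electronic energy at B3LYP-D3(BJ)/def2-SVP in the gas phase is 48.4 kcal/mol above the minimum at the reactant end of the path, with C8-N1 at 1.87 Å (bond order 0.31), C2-C8 at 1.62 Å (0.86).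

The next question is where the top of the path stands, and the calculation gives that the transition state lies at 44% of the stretch of the path in which the bonds change. By the measure of bond change, judged by how far the bond changes have come, the transition state is late. Which of the two bonds has come further there? According to the calculation, at the transition state, C8-N1 is further along than C2-C8. For the climb to this point the calculation gives a barrier of 63.4 kcal/mol in electronic energy above the minimum at the reactant end of the path at B3LYP-D3(BJ)/def2-SVP in the gas phase. A single-point energy on the same geometries gives a barrier of 65.9 kcal/mol in electronic energy above the minimum at the reactant end of the path at ωB97M-V/def2-TZVP//B3LYP-D3(BJ)/def2-SVP in the gas phase.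

Beyond the top, the matter of interest is the separation of C2 from C8 and the state of the link between C8 and N1. On the product side, the calculation gives that at 75% of the stretch of the path in which the bonds change the electronic energy at B3LYP-D3(BJ)/def2-SVP in the gas phase is 43.0 kcal/mol above the minimum at the reactant end of the path, with C8-N1 at 1.45 Å (bond order 0.96), C2-C8 at 2.64 Å (0.02).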